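The 2-fluorophenyl member: `Fc1ccccc1[C@H:11]1[CH2:5][C@H:9]2[CH:3]=[CH:2][C@@H:6]1[CH:7]=[CH:4]2>>Fc1ccccc1[CH:11]=[CH2:5].[cH:9]1[cH:3][cH:2][cH:6][cH:7][cH:4]1`

The cyanomethyl member: `N#CC[C@@H:11]1[CH2:5][C@H:9]2[CH:3]=[CH:2][C@@H:6]1[CH:7]=[CH:4]2>>N#CC[CH:11]=[CH2:5].[cH:9]1[cH:3][cH:2][cH:6][cH:7][cH:4]1`

Taken from left to right as drawn, each of the two reactions is a retro-Diels-Alder loss of an alkene from a bicyclooctadiene to an arene.

One group separates the two: the 2-fluorophenyl member carries a 2-fluorophenyl group on C11, where the cyanomethyl member carries a cyanomethyl group. Each left-hand side is a single molecule, a bicyclic frame with two bridgehead carbons, C6 and C9, joined by three bridges: C2 and C3 with a double bond between them, C7 and C4 with another, and C11 and C5 with a single bond. Each right-hand side is two molecules: benzene, with C9, C3, C2, C6, C7 and C4 as its ring atoms, and an alkene made of C11 and C5.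

For both members, C9-C5 and C6-C11 are lost, and C11-C5 rises to a double bond. C9-C3, C9-C4, C2-C6 and C6-C7, single on the left, gain double-bond character as ring bonds of benzene. C3-C2 and C7-C4, drawn double on the left, are ring bonds of benzene on the right.

The changed group sits on C11, an atom whose bonds change, on both sides. On the left, C11 is bonded to C5 and C6; on the right, it is the alkene carbon bonded to the methylene end C5, and benzene carries no group. In the 2-fluorophenyl member a ring carbon of the group is bonded to C11, with the fluorine on the neighbouring ring carbon. In the cyanomethyl member a methylene carbon bearing the cyano group is bonded to C11.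

A difference of 1.0 kcal/mol or less is too close to call; above that, the lower reaction energy is the more negative or less positive one; the structures of reactants and products were optimised once, at B3LYP-D3(BJ)/def2-SVP, and both levels use them; both reaction energies are defined alike: the difference between the separate, relaxed molecules of the two sides, with the left-hand side subtracted; gas phase and electronic energy are common to the four reaction energies.

At B3LYP/def2-SVP the reaction energy of the 2-fluorophenyl member is -18.3 kcal/mol and that of the cyanomethyl member -12.8 kcal/mol; the 2-fluorophenyl member's reaction energy is the lower of the two, by 5.5 kcal/mol.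

Taken at B3LYP-D3(BJ)/def2-SVP, the reaction energy is -8.1 kcal/mol in the 2-fluorophenyl member's case and -3.9 kcal/mol in the cyanomethyl member's: a difference of 4.2 kcal/mol, and the 2-fluorophenyl member lies lower.

The difference, the cyanomethyl member's reaction energy less the 2-fluorophenyl member's, is itself a reaction energy: that of a formal exchange, the cyanomethyl member's reaction run forwards and the 2-fluorophenyl member's run backwards.

The shifts from B3LYP/def2-SVP to B3LYP-D3(BJ)/def2-SVP are +10.2 kcal/mol (the 2-fluorophenyl member) and +8.9 kcal/mol (the cyanomethyl member); the difference between the two changes by 1.3 kcal/mol, from +5.5 kcal/mol to +4.2 kcal/mol.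

In this class, where 130 pairs of 110 reactions are counted, the median sizes are 8.3 kcal/mol for the shift of a reaction energy and 0.2 kcal/mol for the change of a difference; in eight pairs out of ten the change stays at 1.0 kcal/mol or less; for the 65 pairs that can be ranked at B3LYP/def2-SVP, the ranking at B3LYP-D3(BJ)/def2-SVP is the same in 61, reversed in none and too close to call in 4; this pair was itself counted for the class.

Given a further pair from this class, no correction is applied: the difference at B3LYP/def2-SVP is taken over at B3LYP-D3(BJ)/def2-SVP, and eight times out of ten that misses by 1.0 kcal/mol or less; the lower member stays the lower in 61 of 65 pairs that can be ranked; one reaction energy alone shifts by 8.3 kcal/mol in the median, at least double the 0.2 kcal/mol of a difference; the 1.0 kcal/mol reflects how the differences scatter, not how accurate either level is.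

Carried over unchanged, this pair's difference would be off by 1.3 kcal/mol, outside the 1.0 kcal/mol allowed; and the 2-fluorophenyl member keeps the lower reaction energy from B3LYP/def2-SVP to B3LYP-D3(BJ)/def2-SVP.

How often such an estimate holds was counted on some computed cases of the class; for further cases it may hold less often.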